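`CN(C)/[CH:1]=[CH:4]/[CH:9]=[CH2:2].N#C/[CH:6]=[CH:7]\C#N`

Six carbon atoms make up the ring in which the bonds change: C1, C4, C9 and C2 of the diene `[CH2:2]=[CH:9]/[CH:4]=[CH:1]/N(C)C`, and C6 and C7 of the alkene `N#C/[CH:6]=[CH:7]\C#N`, which bears a cyano group on each of these two carbons. C2-C6 forms and C1-C7 forms, so a cyclohexene closes, `CN(C)[C@@H:1]1[CH:4]=[CH:9][CH2:2][C@H:6](C#N)[C@@H:7]1C#N`. C2-C9 drops to a single bond, C4-C1 drops to a single bond, C6-C7 drops to a single bond, and C9-C4 rises to a double bond. The transition state is endo.

How high is the saddle point, and against what is its height counted? A convention comes in here: the level is ωB97M-V/def2-TZVP//B3LYP-D3(BJ)/def2-SVP in the gas phase and the energies are given in electronic energy, unless something else is named; a barrier is counted from the separated molecules.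

What is the bare climb? The calculation finds a barrier of 9.1 kcal/mol in electronic energy above the separated molecules at ωB97M-V/def2-TZVP//B3LYP-D3(BJ)/def2-SVP in the gas phase.

What does the vibrational ground state do to it? With that term included the result is a barrier of 10.9 kcal/mol in electronic energy with zero-point energy above the separated molecules at ωB97M-V/def2-TZVP//B3LYP-D3(BJ)/def2-SVP in the gas phase.

And the thermal terms? The next kind of energy shows a barrier of 10.2 kcal/mol in enthalpy above the separated molecules at ωB97M-V/def2-TZVP//B3LYP-D3(BJ)/def2-SVP in the gas phase.

Where does the free energy put the same saddle point? Computed with all modes harmonic, it is a barrier of 24.0 kcal/mol in free energy (harmonic, 1 atm) above the separated molecules at ωB97M-V/def2-TZVP//B3LYP-D3(BJ)/def2-SVP in the gas phase. At the level of the geometry, going from electronic energy to free energy (harmonic, 1 atm) at B3LYP-D3(BJ)/def2-SVP in the gas phase raises the barrier, counted from the separated molecules, by 14.9 kcal/mol.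

How are the softest vibrations handled? With the other treatment of them the same step has a barrier of 24.6 kcal/mol in free energy (low modes after Grimme, 1 atm) above the separated molecules at ωB97M-V/def2-TZVP//B3LYP-D3(BJ)/def2-SVP in the gas phase.

Which standard state is meant? For a dissolved species the customary reference is a concentration of one mole per litre, while the gas convention refers to a pressure of one atmosphere. Referred to the molar state, the step carries a barrier of 22.7 kcal/mol in free energy (low modes after Grimme, 1 M) above the separated molecules at ωB97M-V/def2-TZVP//B3LYP-D3(BJ)/def2-SVP in the gas phase.

From where else can the height be counted? The two partners form a complex on the way to the saddle point, and this complex is a starting point of its own. From it the optimised structures yield a barrier of 13.8 kcal/mol in electronic energy above the complex of the two partners at ωB97M-V/def2-TZVP//B3LYP-D3(BJ)/def2-SVP in the gas phase. In free energy the same zero leaves a barrier of 16.1 kcal/mol in free energy (low modes after Grimme, 1 atm) above the complex of the two partners at ωB97M-V/def2-TZVP//B3LYP-D3(BJ)/def2-SVP in the gas phase.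

How far apart do the two zeros lie at the level of the geometry? There, counted from the complex of the two partners the barrier in electronic energy at B3LYP-D3(BJ)/def2-SVP in the gas phase is 7.9 kcal/mol higher than counted from the separated molecules. The depth of the complex is no sharp number here: in a double-zeta basis close partners borrow each other's basis functions, and that lowers both the complex and the transition state by a few kcal/mol against the separated molecules.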